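How do I read this reaction along its path, and how high is its barrier?

Let us take it slowly. We begin at the reactant end, where every bond is still as drawn on the left: `C[C:4]#[N+:6][S-:2].C/[CH:9]=[N:5]/c1ccc([N+](=O)[O-])cc1>>C[C:4]1=[N:6][S:2][N:5](c2ccc([N+](=O)[O-])cc2)[C@@H:9]1C`. The step drawn here, read from left to right, is a 1,3-dipolar cycloaddition of a nitrile sulfide to an imine. This way round is one of two ways in which these two partners could add; calculation alone does not settle which way such partners take in an experiment.

Take the left side partner by partner. The first partner is `C[C:4]#[N+:6][S-:2]`: a chain of methyl carbon, C4, N6 and S2. C4 is triple-bonded to N6, N6 carries a formal plus charge and S2 a formal minus charge. The second partner is `C/[CH:9]=[N:5]/c1ccc([N+](=O)[O-])cc1`: C9 carries a methyl group and a hydrogen and is double-bonded to N5, and N5 carries a benzene ring with a nitro group opposite it.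

Now the right side, `C[C:4]1=[N:6][S:2][N:5](c2ccc([N+](=O)[O-])cc2)[C@@H:9]1C`. Two new bonds join the partners: C4-C9 forms, and S2-N5 forms. C9-N5 drops to a single bond. C4-N6 is drawn triple on the left and double on the right. S2 stays on N6 on both sides. On the right, N6 and S2 carry no formal charge. C9 keeps its methyl group, C4 keeps its own, and the nitro-bearing ring stays on N5. The drawn product holds a five-membered ring. Follow it round: C4 to N6, N6 to S2, S2 to N5, N5 to C9, and C9 back to C4.

That leaves questions for the calculation to answer, and they need two conventions. The level is B3LYP-D3(BJ)/def2-SVP in the gas phase, the energies are given in electronic energy and a barrier is counted from the complex of the two partners, unless something else is named. Bond orders are Wiberg bond orders in the IAO basis and charges are IAO charges.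

Where on the path does the transition state lie? The transition state is reached at 35% of the stretch of the path in which the bonds change. Judged by how far the bond changes have come at the transition state, 35% on average (under 40% early, over 60% late), the transition state is early; the per cent of the stretch says where it lies on the way, which is another measure. The path has a single stage.

How high does it stand? The climb comes out as a barrier of 22.1 kcal/mol at B3LYP-D3(BJ)/def2-SVP in the gas phase, in electronic energy, above the complex of the two partners. Right beside that figure stands a barrier of 26.7 kcal/mol at ωB97M-V/def2-TZVP//B3LYP-D3(BJ)/def2-SVP in the gas phase, in electronic energy, above the complex of the two partners.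

How far have the new bonds C4-C9 and S2-N5 come beyond the transition state? At 49% of the stretch of the path in which the bonds change, the electronic energy at B3LYP-D3(BJ)/def2-SVP in the gas phase is 17.5 kcal/mol above the complex of the two partners, with C4-C9 at 1.74 Å (bond order 0.72), S2-N5 at 2.61 Å (0.43).

And where do C4-C9 and S2-N5 stand in the closing part of that stretch? At 98% of that stretch the energy is -6.0 kcal/mol, with C4-C9 at 1.54 Å (bond order 0.95), S2-N5 at 2.00 Å (0.80). At 98% of that stretch the path is not yet at its end: the energy there lies 10.3 kcal/mol above the minimum at the product end of the path. The step has a reaction energy of -16.3 kcal/mol at B3LYP-D3(BJ)/def2-SVP in the gas phase, in electronic energy, between the minima at the two ends of the path. On the same geometries the more reliable ωB97M-V/def2-TZVP gives this step a reaction energy of -25.0 kcal/mol.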